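`FC(F)(F)c1ccc([N:6]=[N+:7]=[N-:2])cc1.COC(=O)O[CH:1]=[CH2:5]`

Let us start with the bonds, class. Two new bonds have to be made: N6-C5 forms and N2-C1 forms. Nothing is broken outright. The azide is `FC(F)(F)c1ccc([N:6]=[N+:7]=[N-:2])cc1`, a chain of three nitrogen atoms, N6, N7 and N2, with N6 carrying the ring that bears the trifluoromethyl group. The alkene is `COC(=O)O[CH:1]=[CH2:5]`, where C1 carries the oxygen of the methyl carbonate group and C5 is the methylene end. In the drawn structures C5-C1 drops to a single bond, and so does N6-N7. The product is `COC(=O)O[C@@H:1]1[N:2]=[N:7][N:6](c2ccc(C(F)(F)F)cc2)[CH2:5]1`. Count its ring with me: C1, N2, N7, N6, C5, so five atoms, and N6 still holds the aryl group.

What do you want to know about such a step? Where on the path does the transition state lie? How high is it? Do the bonds change in one go or in several stages? And how far has each of the two new bonds come at a given point?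

Two conventions, then we walk. On words: by bond order is meant the Wiberg bond order in the IAO basis, by charge the IAO charge. On energies: what follows is electronic energy at B3LYP-D3(BJ)/def2-SVP in the gas phase wherever nothing else is named, with each barrier counted from the complex of the two partners.

Begin at the reactant end and look at the two gaps that have to close, the one between N6 and C5 and the one between N2 and C1. In the calculation, at 1% of the stretch of the path in which the bonds change the electronic energy at B3LYP-D3(BJ)/def2-SVP in the gas phase is 10.0 kcal/mol above the complex of the two partners, with N6-C5 at 2.52 Å (bond order 0.06), N2-C1 at 2.60 Å (0.05).

Where is the top? You find that the transition state lies at 44% of the stretch of the path in which the bonds change. What do the two contacts look like there? The optimised saddle point, whose reacting atoms form a ring of five, is this point of the path: at 44% of the stretch of the path in which the bonds change the electronic energy at B3LYP-D3(BJ)/def2-SVP in the gas phase is 20.6 kcal/mol above the complex of the two partners, with N6-C5 at 2.12 Å (bond order 0.34), N2-C1 at 2.13 Å (0.36). And how is that position to be judged? Here judged by how far the bond changes have come, the transition state is early.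

How high is the climb, then? The path's own level yields a barrier in electronic energy above the complex of the two partners at B3LYP-D3(BJ)/def2-SVP in the gas phase that comes to 20.6 kcal/mol. A single-point energy on the same geometry returns a barrier in electronic energy above the complex of the two partners at ωB97M-V/def2-TZVP//B3LYP-D3(BJ)/def2-SVP in the gas phase that comes to 24.0 kcal/mol.

Now step over the top and keep your eyes on the same two distances and their bond orders. On the far side of the saddle point, at 51% of the stretch of the path in which the bonds change the electronic energy at B3LYP-D3(BJ)/def2-SVP in the gas phase is 20.0 kcal/mol above the complex of the two partners, with N6-C5 at 2.06 Å (bond order 0.43), N2-C1 at 2.05 Å (0.45).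

You asked how far each new bond has come, so look for the place where each one passes the middle of its own change. For the bond at the methylene end, N6-C5 reaches half of its change at 56% of the stretch of the path in which the bonds change. For the bond at the carbon that bears the carbonate oxygen, N2-C1 reaches half of its change at 54% of that stretch.

One question is left: one go or several stages? As the computed bond orders have it, along the path the bonds change in one stage.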